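`C/[N+:7]([O-:3])=[CH:5]/C1CC1.NC(=O)[CH:6]=[CH2:8]`

Two bonds have to be made in this step: C5-C8 forms and O3-C6 forms. Nothing is cleaved outright. In the drawn structures C5-N7 drops to a single bond, and C8-C6 drops to a single bond as well. The partners are `C/[N+:7]([O-:3])=[CH:5]/C1CC1` and `NC(=O)[CH:6]=[CH2:8]`, and the outcome is `C[N:7]1[O:3][C@H:6](C(N)=O)[CH2:8][C@H:5]1C1CC1`, a five-membered ring that holds one nitrogen and one oxygen next to each other. At the saddle point the reacting atoms form a ring of five atoms, and the approach treated is the endo one.

How high is the barrier of this single saddle point, and how does the answer depend on what is meant by the word? A convention has to be fixed at this point: what follows is electronic energy at ωB97M-V/def2-TZVP on geometries from B3LYP-D3(BJ)/def2-SVP in the gas phase wherever nothing else is named, with each barrier counted from the separated molecules. Within that convention the calculation yields a barrier in electronic energy above the separated molecules at ωB97M-V/def2-TZVP//B3LYP-D3(BJ)/def2-SVP in the gas phase that comes to 8.4 kcal/mol.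

The kind of energy comes next. With the vibrational ground state included, the same saddle point has a barrier in electronic energy with zero-point energy above the separated molecules at ωB97M-V/def2-TZVP//B3LYP-D3(BJ)/def2-SVP in the gas phase that comes to 10.3 kcal/mol. The enthalpy of activation is the difference in heat content between the saddle point and its reference, that is, electronic energy plus zero-point and thermal terms. For it the computed value is a barrier in enthalpy above the separated molecules at ωB97M-V/def2-TZVP//B3LYP-D3(BJ)/def2-SVP in the gas phase that comes to 9.4 kcal/mol. The free energy is a separate matter, and here the calculation finds a barrier in free energy (harmonic, 1 atm) above the separated molecules at ωB97M-V/def2-TZVP//B3LYP-D3(BJ)/def2-SVP in the gas phase that comes to 24.0 kcal/mol. As a shift, going from electronic energy to free energy (harmonic, 1 atm) at B3LYP-D3(BJ)/def2-SVP in the gas phase raises the barrier, counted from the separated molecules, by 15.6 kcal/mol. What does the handling of the low modes do to this figure? Treated after Grimme, they lead to a barrier in free energy (low modes after Grimme, 1 atm) above the separated molecules at ωB97M-V/def2-TZVP//B3LYP-D3(BJ)/def2-SVP in the gas phase that comes to 24.2 kcal/mol. The standard state remains to be chosen, and the other choice gives a barrier in free energy (harmonic, 1 M) above the separated molecules at ωB97M-V/def2-TZVP//B3LYP-D3(BJ)/def2-SVP in the gas phase that comes to 22.1 kcal/mol. With both changes applied the result is a barrier in free energy (low modes after Grimme, 1 M) above the separated molecules at ωB97M-V/def2-TZVP//B3LYP-D3(BJ)/def2-SVP in the gas phase that comes to 22.3 kcal/mol.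

The level of theory is the second axis, with the geometries kept fixed. Side by side, the barrier in electronic energy above the separated molecules in the gas phase, always with the saddle point and the minima on both sides as optimised at B3LYP-D3(BJ)/def2-SVP, comes to 2.2 kcal/mol at B3LYP-D3(BJ)/def2-SVP, 10.7 kcal/mol at B3LYP/6-31G(d), 7.4 kcal/mol at M06-2X/6-311+G(d,p), 0.5 kcal/mol at PBE0-D3(BJ)/def2-SVP and 8.4 kcal/mol at ωB97M-V/def2-TZVP. Each of these can also be referred to the level of the geometry itself. For one hybrid functional, set against B3LYP-D3(BJ)/def2-SVP, B3LYP/6-31G(d)//B3LYP-D3(BJ)/def2-SVP raises the barrier, counted from the separated molecules, by 8.4 kcal/mol, both in electronic energy in the gas phase. For another, set against B3LYP-D3(BJ)/def2-SVP, M06-2X/6-311+G(d,p)//B3LYP-D3(BJ)/def2-SVP raises the barrier, counted from the separated molecules, by 5.2 kcal/mol, both in electronic energy in the gas phase. For the remaining one, set against B3LYP-D3(BJ)/def2-SVP, PBE0-D3(BJ)/def2-SVP//B3LYP-D3(BJ)/def2-SVP lowers the barrier, counted from the separated molecules, by 1.7 kcal/mol, both in electronic energy in the gas phase.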